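I begin with what the forecaster could see. It had the two reactants, `C[CH:5](N)[NH2:7]` and `[H]/[N:4]=[CH:8]/C(=C)C`, and the two products, `[H]/[N:7]=[C:5](\C)N` and `C=C(C)[CH2:8][NH2:4]`. It was told which bonds change. It saw no length, no bond order, no energy from any calculation.

I read the structures myself. In the diamine, C5 bears a methyl group, two amino groups and H5. N7 is one of those amino nitrogens and bears H7. In the imine, C8 is doubly bonded to N4 and bears an isopropenyl group. Between reactants and products C5-H5 breaks and H5-C8 forms. N7-H7 breaks and H7-N4 forms. C5-N7 rises to a double bond. C8-N4 drops to a single bond. The six reacting atoms make a ring at the saddle point.

Now the forecaster's reasoning. The forecaster reasoned that the nitrogen lone pairs next to C5 would make H5 easy to release as a hydride-like fragment. It reasoned that the isopropenyl group would make C8 a good place for H5 to land, and that N4 should be basic enough to take H7. The forecaster thought that both partners would have to distort to reach the ring, and that this should cost energy. The forecaster expected the product with the new carbon-nitrogen double bond to gain delocalisation. It reasoned that two bonds breaking and two forming should keep the transition state central. The forecaster expected C5-H5 to be stretched there, and it expected H7-N4 to be still somewhat long.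

Bond orders (Wiberg, IAO basis) and IAO charges are ours, at B3LYP-D3(BJ)/def2-SVP on the geometries of the RGD1 data set. The saddle point and the energies are that set's own: electronic energies at B3LYP-D3/TZVP in the gas phase, each side as the set optimised it, each molecule on its own. The set assigned the saddle point to this reaction with a trained classifier, and it reports no path followed from it at a DFT level.

I take the hydride side of the ring. The optimised saddle point has C5-H5 measuring 1.47 Å at the transition state. On that bond, the forecast of 1.34 Å for C5-H5 was 0.13 Å too short, which counts as a hit. Its partner is the new bond to C8, and I find H5-C8 measuring 1.31 Å.

Next the proton side. Here the geometry has N7-H7 measuring 1.15 Å, and H7-N4 measuring 1.49 Å. The forecast of 1.32 Å for H7-N4 was 0.17 Å too short.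

Lengths are one measure. Bond orders are the other. For the two forming bonds, the bond order of H5-C8 at the transition state, 0.53, is larger than that of H7-N4, 0.30. For the two breaking bonds, the bond order of N7-H7 at the transition state, 0.62, is larger than that of C5-H5, 0.36. The two carbon-nitrogen bonds of the ring come with a bond order of 1.29 for C5-N7 at the transition state and a bond order of 1.35 for C8-N4.

How far has each bond come? On the hydride side, C5-H5 has made 61% of its change in bond order, and H5-C8 has made 57% of its change in bond order. On the proton side, N7-H7 has made 34% of its change in bond order, and H7-N4 has made 33% of its change in bond order. I set the two sides next to each other: at the transition state, N7-H7 is less advanced than C5-H5, and at the transition state, H5-C8 is further along than H7-N4. One figure covers the four: on average the four forming and breaking bonds stand at 46% of their change in bond order at the transition state. As for where the saddle point stands between the two sides, the blind forecast that the transition state would be central holds: the transition state is central.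

Now the energies. The two sides differ by a -9.4 kcal/mol reaction energy. The way back has a reverse barrier above the separate products that comes to 39.5 kcal/mol. In the forward direction the data set has a barrier above the separate reactants that comes to 30.1 kcal/mol. Against that figure, the blind forecast of 29.0 kcal/mol for the barrier was 1.1 kcal/mol too low, which counts as a hit.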